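The forecaster could see the drawn structures, the list of bonds that change, the method and the medium, and nothing that comes out of a calculation: no energy, no length, no bond order. The reactant `C[CH2:4][N:6]1C[C@H:2]1[CH3:3]` is an aziridine with an ethyl group on the ring nitrogen N6 and a methyl group, C3, on the ring carbon C2. The labelled reaction is `C[CH2:4][N:6]1C[C@H:2]1[CH3:3]>>C[CH-:4][N+:6]1=[CH:2]C1.[CH4:3]`. In it C2-C3 breaks, C4-H4 breaks and C3-H4 forms, so the methyl group leaves as methane, `[CH4:3]`, with a hydrogen taken from the methylene carbon C4 of the ethyl group. The other product, `C[CH-:4][N+:6]1=[CH:2]C1`, keeps the three-membered ring and is drawn with a negative formal charge on C4, a positive formal charge on N6 and a double bond from N6 to C2. The reacting atoms C4, N6, C2, C3 and H4 close a ring of five atoms at the transition state.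

The forecaster reasoned that a product with separated charges would be very costly where no solvent surrounds it. It reasoned that the three-membered ring stays closed and so would give no help to the reaction. The forecaster judged that the five-atom arrangement would force H4 to bridge two carbons through bent bonds. It thought that the neighbouring groups would assist only mildly, and that donation from the nitrogen lone pair toward C2 would be what lets the methyl group go. From a product expected to lie high above the reactant, the forecaster inferred that the transition state should look like the products. The barrier was expected to reach the range where plain homolytic cleavage of a carbon-carbon bond could compete. For the hydrogen in flight, the forecaster guessed two stretched distances to its two carbon partners.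

The geometry comes before the energies. At the reactant end of the path the calculation gives C4-H4 at 1.11 Å at the reactant end of the path and C2-C3 at 1.51 Å. At the saddle point it gives C3-H4 at 1.39 Å and C4-H4 at 1.43 Å and C2-C3 at 2.37 Å at the transition state. For what follows, bond orders are Wiberg bond orders in the IAO basis and charges are IAO charges, at B3LYP-D3(BJ)/def2-SVP. The calculation assigns a C3-H4 bond order of 0.51 at the transition state and a C4-H4 bond order of 0.45. For the carbon-carbon bond to the departing methyl group, the bond order of C2-C3 at the transition state, 0.36, is smaller than that of C4-H4, 0.45. The bond from C4 to nitrogen shows a C4-N6 bond order of 1.13 at the transition state. As a measure over the whole event, the three forming and breaking bonds have made 57% of their change in bond order on average. On the course of the reaction, the path runs in one stage. The departing methyl carbon appears as C3 with a charge of -0.40 e at the reactant end of the path and as C3 with a charge of -0.54 e at the transition state.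

The question of height can now be put. As the convention, the level is ωB97M-V/def2-TZVP//B3LYP-D3(BJ)/def2-SVP in the gas phase and the energies are given in electronic energy, unless something else is named; a barrier is counted from the minimum at the reactant end of the path. The calculation gives a barrier of 102.6 kcal/mol in electronic energy above the minimum at the reactant end of the path at ωB97M-V/def2-TZVP//B3LYP-D3(BJ)/def2-SVP in the gas phase. Across the whole step it gives a reaction energy of 62.4 kcal/mol in electronic energy between the minima at the two ends of the path at ωB97M-V/def2-TZVP//B3LYP-D3(BJ)/def2-SVP in the gas phase.

The verdicts go guess by guess. On the height: the blind forecast of 98.0 kcal/mol for the barrier in electronic energy above the minimum at the reactant end of the path at ωB97M-V/def2-TZVP//B3LYP-D3(BJ)/def2-SVP in the gas phase came out 4.6 kcal/mol too low. On the look of the saddle point: the blind forecast that the transition state would be late does not hold: this is a central transition state. On the new bond to hydrogen: the blind forecast of 1.42 Å for C3-H4 at the transition state came out 0.03 Å too long, which counts as a hit. On the bond that hydrogen leaves: the forecast of 1.38 Å for C4-H4 came out 0.05 Å too short, which counts as a hit.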